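In the reaction `Clc1ccc(/[CH:6]=[S+:4]/[O-:8])cc1.Br[C:2]#[CH:3]>>Clc1ccc([C@H:6]2[S:4][O:8][C:2](Br)=[CH:3]2)cc1`, the bonds change in a ring of five atoms at the saddle point: C6, S4, O8, C2 and C3. As drawn, from left to right, this step is a 1,3-dipolar cycloaddition of a sulfine (a thiocarbonyl oxide) to an alkyne.

In `[O-:8]/[S+:4]=[CH:6]/c1ccc(Cl)cc1`, C6 carries a hydrogen and a chlorophenyl ring and is double-bonded to S4. S4 bears a formal positive charge and a single bond to O8, which bears a formal negative charge. In `[CH:3]#[C:2]Br`, a triple bond joins C2, which carries bromine, to C3, which carries hydrogen. Two new bonds are needed to close the ring. C6-C3 forms between the sulfine carbon and the hydrogen-bearing alkyne carbon, and O8-C2 forms between the oxygen and the bromine-bearing alkyne carbon. C6-S4 drops to a single bond. C3-C2 is the double bond of `Clc1ccc([C@@H:6]2[CH:3]=[C:2](Br)[O:8][S:4]2)cc1`, and the formal charges of the sulfine are absent from that drawing. As drawn, S4 is bonded to C6 and to O8 on both sides of the arrow.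

The saddle point and the minima on both sides were optimised at B3LYP-D3(BJ)/def2-SVP, and each further level named here is a single point on those structures. Two questions are open. How high does the saddle point stand above the two molecules, and what number does each level give for it? What does each level give for the energy of the whole step?

Unless something else is named, an energy here is an electronic energy at B3LYP-D3(BJ)/def2-SVP in the gas phase, and a barrier is counted from the separated molecules. The geometry's own level gives a 10.8 kcal/mol barrier in electronic energy above the separated molecules at B3LYP-D3(BJ)/def2-SVP in the gas phase. For the whole step, the calculation returns a -65.7 kcal/mol reaction energy in electronic energy between the separate, relaxed molecules of the two sides at B3LYP-D3(BJ)/def2-SVP in the gas phase.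

The first single point comes next. On the same structures, the saddle point now stands at a 17.0 kcal/mol barrier in electronic energy above the separated molecules at B3LYP/6-31G(d)//B3LYP-D3(BJ)/def2-SVP in the gas phase. Set against B3LYP-D3(BJ)/def2-SVP, B3LYP/6-31G(d)//B3LYP-D3(BJ)/def2-SVP raises the barrier, counted from the separated molecules, by 6.2 kcal/mol, both in electronic energy in the gas phase. The two sides of the step are then separated by a -59.0 kcal/mol reaction energy in electronic energy between the separate, relaxed molecules of the two sides at B3LYP/6-31G(d)//B3LYP-D3(BJ)/def2-SVP in the gas phase.

The second single point keeps the functional of the optimisation and changes the basis set. Here the step has a 17.0 kcal/mol barrier in electronic energy above the separated molecules at B3LYP-D3(BJ)/def2-TZVP//B3LYP-D3(BJ)/def2-SVP in the gas phase. Set against B3LYP-D3(BJ)/def2-SVP, B3LYP-D3(BJ)/def2-TZVP//B3LYP-D3(BJ)/def2-SVP raises the barrier, counted from the separated molecules, by 6.2 kcal/mol, both in electronic energy in the gas phase. The whole step comes out as a -49.0 kcal/mol reaction energy in electronic energy between the separate, relaxed molecules of the two sides at B3LYP-D3(BJ)/def2-TZVP//B3LYP-D3(BJ)/def2-SVP in the gas phase.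

The third single point keeps the basis set of the second and changes the functional. The saddle point is assigned a 19.3 kcal/mol barrier in electronic energy above the separated molecules at ωB97M-V/def2-TZVP//B3LYP-D3(BJ)/def2-SVP in the gas phase. Set against B3LYP-D3(BJ)/def2-SVP, ωB97M-V/def2-TZVP//B3LYP-D3(BJ)/def2-SVP raises the barrier, counted from the separated molecules, by 8.6 kcal/mol, both in electronic energy in the gas phase. For the two sides of the step, the calculation arrives at a -56.7 kcal/mol reaction energy in electronic energy between the separate, relaxed molecules of the two sides at ωB97M-V/def2-TZVP//B3LYP-D3(BJ)/def2-SVP in the gas phase.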